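The question: how high is the barrier for the step in which `COC(=O)[C@@H](C)C(=O)C=[N+]=[N-]` loses dinitrogen and becomes `COC(=O)[C@@H](C)C=C=O`, and what does its transition state look like?

The forecaster saw the structures, the bonds that change, the level, the medium and the question, and it saw no number of the calculation. In `COC(=O)[C@@H:5](C)[C:9](=O)[CH:1]=[N+:3]=[N-:7]` the carbonyl carbon C9 carries the diazo carbon C1 on one side and C5 on the other. C5 is a stereogenic carbon bearing a methyl group and an ester group. C1 is joined to N3, and N3 to N7. In the ketene `COC(=O)[C@@H:5](C)[CH:1]=[C:9]=O`, C5 stands on C1, and C9 keeps the oxygen. C1-N3 and C5-C9 break, C5-C1 forms, C9-C1 rises to a double bond and N3-N7 to a triple bond, while N3 and N7 leave as dinitrogen.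

The forecaster reasoned that a secondary carbon like C5 would migrate reasonably well, and that its ester group would slow the shift somewhat. The forecaster reasoned that dinitrogen would be an excellent leaving group, and, probably mistakenly, that the carbonyl on C9 would support its departure by keeping the diazo carbon conjugated; such conjugation usually stabilises a diazo compound against loss of dinitrogen. The main cost should be breaking C1-N3 and bending the system toward a bridged geometry. The forecaster inferred a barrier from these costs alone. Loss of dinitrogen was expected to lead and migration to follow. So the transition state should show C1-N3 already stretched, and C5-C1 should have closed only part of the way. The forecaster judged that the transition state would be early, since forming dinitrogen and the ketene should release much energy and the migration should only be beginning at the saddle point.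

Energies come first. Barriers are counted from the reactant at its lowest located minimum; unless something else is named they are given in electronic energy with zero-point energy, in the gas phase, at ωB97M-V/def2-TZVP//B3LYP-D3(BJ)/def2-SVP. For the step as a whole the calculation gives a -35.6 kcal/mol reaction energy in electronic energy with zero-point energy between the separate, relaxed molecules of the two sides at ωB97M-V/def2-TZVP//B3LYP-D3(BJ)/def2-SVP in the gas phase. For the climb itself, on the geometries optimised at B3LYP-D3(BJ)/def2-SVP, the saddle point's and those of the minima on both sides, the barrier in electronic energy with zero-point energy above the reactant at its lowest located minimum in the gas phase comes to 43.6 kcal/mol at B3LYP-D3(BJ)/def2-SVP, 40.3 kcal/mol at B3LYP/6-31G(d), 40.5 kcal/mol at B3LYP-D3(BJ)/6-31G(d), 38.1 kcal/mol at ωB97X-D/def2-TZVP and 33.1 kcal/mol at ωB97M-V/def2-TZVP. The blind forecast of 28.0 kcal/mol for the barrier in electronic energy with zero-point energy above the reactant at its lowest located minimum at ωB97M-V/def2-TZVP//B3LYP-D3(BJ)/def2-SVP in the gas phase came out 5.1 kcal/mol too low.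

The structure comes next. The bond orders are of Wiberg's kind, in the IAO basis and the charges are IAO charges, at B3LYP-D3(BJ)/def2-SVP. The optimised saddle point has a single imaginary frequency of 320i cm-1, and the path has a single stage.

The new bond ends up as C5-C1 at 1.51 Å at the product end of the path, and the saddle point has C5-C1 at 2.28 Å at the transition state. The forecast of 2.10 Å for C5-C1 came out 0.18 Å too short.

The carbon-nitrogen bond starts as C1-N3 at 1.31 Å at the reactant end of the path and reaches C1-N3 at 2.19 Å at the transition state. The forecast of 1.90 Å for C1-N3 came out 0.29 Å too short. The bond that C5 gives up runs from C5-C9 at 1.55 Å at the reactant end of the path to C5-C9 at 1.66 Å at the transition state.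

Turning to the motion at the saddle point, of the stretching of the three forming and breaking bonds in the imaginary mode, C1-N3 makes up 65%.

The look of the transition state remains. The structure there carries C1-N3 with a bond order of 0.22 at the transition state and C5-C1 with a bond order of 0.18. The ketene skeleton has C9-C1 with a bond order of 1.40, and the departing nitrogen unit has N3-N7 with a bond order of 2.96. On the scale of progress, C1-N3 stands at 84% of its change in bond order, C5-C1 stands at 18% of its change in bond order and C5-C9 stands at 23% of its change in bond order. The three forming and breaking bonds have made 42% of their change in bond order on average, with a synchronicity of 0.49 at the transition state. The blind forecast that the transition state would be early does not hold: the saddle point is central.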